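Notes to self on the methoxy shift. What the forecaster could see: the two drawn structures, the list of bonds that change, the level and the medium. What it could not see: any energy, any length, any bond order from the calculation.

The structures first. The reactant is `[H]/N=C/[C:2](O)([C-:9]=[NH2+:4])[O:7]C` and the product is `[H]/N=C/[C:2](O)=[C:9](/[O:7]C)[NH2:4]`. C2 carries a hydroxyl group, the methoxy oxygen O7, the imine carbon and C9. C9 is drawn with a formal negative charge and a double bond to N4, which is drawn with the positive charge. In the product O7 sits on C9, the formal charges are gone and N4 is a plain amino nitrogen. So C9-O7 forms and C2-O7 breaks. C9-C2 rises to a double bond, and C9-N4 drops to a single bond. The oxygen has to pass from one carbon to its neighbour, so O7, C2 and C9 make a three-membered ring at the transition state, with N4 outside it.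

Now the forecast, retold briefly. The forecaster reasoned that a shift of an alkoxy group across a carbanion-like centre should be sluggish as a rule. It thought that several features would soften this here: the charge at C9 would be stabilised and nucleophilic, the hydroxyl lone pair on C2 could help push the methoxy oxygen out, and the loss of charge separation should make the step strongly exothermic in the gas phase. The forecaster concluded that the barrier would therefore be moderate. The forecaster argued that such an exothermic step should have its transition state shifted toward the reactant. It expected C2-O7 to be only somewhat stretched there, and it expected C9-O7 to be still long. The bridging oxygen would then lie closer to C2 than to C9.

On to the calculation, geometry first. The saddle point is characterised by a single imaginary frequency of 478i cm-1, and the path runs in one stage. The new bond is the place to start: at the product end the optimised structure has C9-O7 measuring 1.35 Å at the product end of the path. On the way there the structure shows C9-O7 measuring 1.69 Å at the transition state. For this distance, the forecast of 2.05 Å for C9-O7 came out 0.36 Å too long. The old bond starts with C2-O7 measuring 1.42 Å at the reactant end of the path. At the top of the path one finds C2-O7 measuring 1.99 Å at the transition state. The forecast of 1.82 Å for C2-O7 came out 0.17 Å too short. Setting the two distances side by side, C9-O7 at the transition state, 1.69 Å, is shorter than C2-O7, 1.99 Å.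

How far have the bonds come in terms of bond order? A convention to fix here: charges are IAO charges and bond orders are Wiberg bond orders in the IAO basis, at B3LYP-D3(BJ)/def2-SVP. The bridging oxygen has a C9-O7 bond order of 0.57 at the transition state and a C2-O7 bond order of 0.32. In terms of progress, C9-O7 has made 51% of its change in bond order, while C2-O7 has made 69% of its change in bond order. The two bonds that only change order come with a C9-N4 bond order of 1.29 and a C9-C2 bond order of 1.18. As an overall figure, the two forming and breaking bonds have made 60% of their change in bond order on average, and the same analysis returns a synchronicity of 0.85 at the transition state. Concerning where the saddle point lies on the path: the blind forecast that the transition state would be early does not hold: this is a late transition state.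

The motion along the imaginary mode is worth noting too: of the stretching of the two forming and breaking bonds in the imaginary mode, C9-O7 makes up 53%.

A quick look at the charges of the ring atoms. C9 goes from a charge of -0.22 e on C9 at the reactant end of the path to a charge of -0.16 e on C9 at the transition state. O7 has a charge of -0.40 e on O7 at the reactant end of the path and a charge of -0.40 e on O7 at the transition state. C2 has a charge of 0.37 e on C2 at the reactant end of the path and a charge of 0.35 e on C2 at the transition state.

Energies close the notes. The convention: energies are given in electronic energy at ωB97M-V/def2-TZVP//B3LYP-D3(BJ)/def2-SVP in the gas phase, unless something else is named, and a barrier is counted from the minimum at the reactant end of the path. Between the two ends of the path the calculation yields a reaction energy in electronic energy between the minima at the two ends of the path at ωB97M-V/def2-TZVP//B3LYP-D3(BJ)/def2-SVP in the gas phase that comes to -35.1 kcal/mol. How high is the climb over the three-membered bridge? The computed profile has a barrier in electronic energy above the minimum at the reactant end of the path at ωB97M-V/def2-TZVP//B3LYP-D3(BJ)/def2-SVP in the gas phase that comes to 41.3 kcal/mol. Against that number, the blind forecast of 21.0 kcal/mol for the barrier in electronic energy above the minimum at the reactant end of the path at ωB97M-V/def2-TZVP//B3LYP-D3(BJ)/def2-SVP in the gas phase came out 20.3 kcal/mol too low.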